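Notes to self on a hetero cycloaddition, forecast against calculation. What the forecaster could see: the drawn structures, the list of bonds that change, and the question asked. What it could not see: any energy, any length, any bond order. The reaction is `N#C/[CH:4]=[CH:9]/[CH:2]=[CH2:3].C1CC1[CH:5]=[O:6]>>N#C[C@@H:4]1[CH:9]=[CH:2][CH2:3][O:6][C@H:5]1C1CC1`, and partner A is `[CH2:3]=[CH:2]/[CH:9]=[CH:4]/C#N`, which bears C2, C3, C4 and C9, and partner B is `[O:6]=[CH:5]C1CC1`, which bears C5 and O6. Reading the drawing only: C4 carries the cyano group, C3 is the methylene end of the four-carbon chain, and C5 carries the cyclopropyl ring. C4-C5 forms and C3-O6 forms, so a ring closes. Inside the chain, C4-C9 drops to a single bond, C2-C3 drops to a single bond, C9-C2 rises to a double bond, and C5-O6 drops to a single bond. At the saddle point the reacting atoms make a ring of six atoms, in the exo arrangement.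

Now the reasoning from the structures alone. The forecaster reasoned that the cyano group makes the diene electron-poor and that the carbonyl partner is electron-poor too. It reasoned that such a pair is mismatched, so the barrier should be on the high side for a cycloaddition. The forecaster thought of the oxygen as the nucleophilic end of the carbonyl and of the unsubstituted chain end as the electrophilic end of the diene, so it expected the carbon-oxygen contact to be the tighter of the two at the saddle point. The forecaster judged the carbon-carbon pairing a poor match, so that contact should stay the longer one. The forecaster argued that the mismatch would push the system some way along before bonding commits, and it guessed a transition state that is central.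

On to the calculation, geometry before energy. The optimised saddle point has a single imaginary frequency of 579i cm-1, and along the path the bonds change in one stage. For the carbon-carbon contact it shows C4-C5 measuring 2.25 Å at the transition state. The forecast of 2.35 Å for C4-C5 was 0.10 Å too long, which counts as a hit. The carbon-oxygen contact comes next, with C3-O6 measuring 1.84 Å. On that distance, the forecast of 1.98 Å for C3-O6 was 0.14 Å too long, which counts as a hit. For reference, the finished ring has C4-C5 measuring 1.55 Å at the product end of the path and C3-O6 measuring 1.41 Å.

How far have the bonds come? A convention to fix here: bond orders are Wiberg bond orders in the IAO basis and charges are IAO charges, at B3LYP-D3(BJ)/def2-SVP. By that count C4-C5 stands at 37% of its change in bond order at the transition state, and C3-O6 stands at 49% of its change in bond order. Also worth noting, on average the two forming bonds stand at 43% of their change in bond order. As to where the saddle point lies on the path, the blind forecast that the transition state would be central holds: this is a central transition state.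

Last the energies, with the convention stated once: the level is ωB97M-V/def2-TZVP//B3LYP-D3(BJ)/def2-SVP in the gas phase and the energies are given in electronic energy, unless something else is named; a barrier is counted from the separated molecules. The split of the climb is worth keeping: the 27.8 kcal/mol of electronic energy to distort partner A, the 11.5 kcal/mol of electronic energy to distort partner B and the electronic interaction energy of -15.7 kcal/mol between them add up to the barrier of 23.6 kcal/mol in electronic energy above the separated molecules at B3LYP-D3(BJ)/def2-SVP in the gas phase. The product side lies at a reaction energy of -22.3 kcal/mol in electronic energy between the separate, relaxed molecules of the two sides at ωB97M-V/def2-TZVP//B3LYP-D3(BJ)/def2-SVP in the gas phase. The climb itself comes out as a 28.2 kcal/mol barrier in electronic energy above the separated molecules at ωB97M-V/def2-TZVP//B3LYP-D3(BJ)/def2-SVP in the gas phase. Set against that number, the blind forecast of 31.0 kcal/mol for the barrier in electronic energy above the separated molecules at ωB97M-V/def2-TZVP//B3LYP-D3(BJ)/def2-SVP in the gas phase was 2.8 kcal/mol too high.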